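`C=C[O-:4].CN(C)[C:9](=O)[C:6](C)=[CH2:1]`

Start with the two partners as drawn. O4 carries a formal negative charge and is bonded to a carbon that is double-bonded to a terminal methylene group. In the other molecule C1 is a terminal methylene, double-bonded to C6. C6 bears a methyl group and is bonded to C9, the carbonyl carbon of a dimethylamide group. The reaction as drawn is `C=C[O-:4].CN(C)[C:9](=O)[C:6](C)=[CH2:1]>>C=C[O:4][CH2:1]/[C:6](C)=[C:9](/[O-])N(C)C`. The step drawn here, read from left to right, is a conjugate addition to an unsaturated carbonyl compound. O4-C1 forms, C1-C6 drops to a single bond, C6-C9 rises to a double bond and the carbonyl bond drops to a single bond, and the formal negative charge comes to rest on the oxygen attached to C9.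

The forecaster reasoned that attack through oxygen would spend the delocalisation of the anion. A tertiary amide was thought to be the weakest of the common carbonyl acceptors. The forecaster argued that donation from nitrogen would blunt the withdrawal felt at C1. The methyl group on C6 should raise the electron density at C1. The forecaster thought the same nitrogen donation would destabilise the product anion. The forecaster judged that a strong new carbon-oxygen sigma bond would be set against the loss of a carbon-carbon pi bond and of the delocalisation. The step should be close to thermoneutral and slightly uphill. The forecaster expected a barrier clearly above the product, since the acceptor would be poorly activated and the nucleophile delocalised.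

An energy needs a convention. Unless something else is named, an energy here is an electronic energy at ωB97M-V/def2-TZVP on geometries from B3LYP-D3(BJ)/ma-def2-SVP (with p functions on hydrogen) in a conductor-like polarizable continuum model of dimethyl sulfoxide, and a barrier is counted from the separated molecules; the geometries were optimised in that medium too. The calculation gives a barrier of 14.8 kcal/mol in electronic energy above the separated molecules at ωB97M-V/def2-TZVP//B3LYP-D3(BJ)/ma-def2-SVP (with p functions on hydrogen) in a conductor-like polarizable continuum model of dimethyl sulfoxide. The blind forecast of 17.0 kcal/mol for the barrier in electronic energy above the separated molecules at ωB97M-V/def2-TZVP//B3LYP-D3(BJ)/ma-def2-SVP (with p functions on hydrogen) in a conductor-like polarizable continuum model of dimethyl sulfoxide lies 2.2 kcal/mol over the calculated value.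

Zero-point energy is the next term, and with it the saddle point stands at a barrier of 16.5 kcal/mol in electronic energy with zero-point energy above the separated molecules at ωB97M-V/def2-TZVP//B3LYP-D3(BJ)/ma-def2-SVP (with p functions on hydrogen) in a conductor-like polarizable continuum model of dimethyl sulfoxide. The enthalpy of activation is the enthalpy difference between the transition state and the starting point, which brings thermal energy and the pressure-volume term to the electronic energy. Its value here is a barrier of 15.8 kcal/mol in enthalpy above the separated molecules at ωB97M-V/def2-TZVP//B3LYP-D3(BJ)/ma-def2-SVP (with p functions on hydrogen) in a conductor-like polarizable continuum model of dimethyl sulfoxide. The free energy comes next, and the computed value is a barrier of 28.9 kcal/mol in free energy (harmonic, 1 atm) above the separated molecules at ωB97M-V/def2-TZVP//B3LYP-D3(BJ)/ma-def2-SVP (with p functions on hydrogen) in a conductor-like polarizable continuum model of dimethyl sulfoxide. The treatment of low modes is the following setting, with a barrier of 29.1 kcal/mol in free energy (low modes after Grimme, 1 atm) above the separated molecules at ωB97M-V/def2-TZVP//B3LYP-D3(BJ)/ma-def2-SVP (with p functions on hydrogen) in a conductor-like polarizable continuum model of dimethyl sulfoxide. The standard state remains. The harmonic treatment then reaches a barrier of 27.0 kcal/mol in free energy (harmonic, 1 M) above the separated molecules at ωB97M-V/def2-TZVP//B3LYP-D3(BJ)/ma-def2-SVP (with p functions on hydrogen) in a conductor-like polarizable continuum model of dimethyl sulfoxide. The low-mode treatment reaches a barrier of 27.2 kcal/mol in free energy (low modes after Grimme, 1 M) above the separated molecules at ωB97M-V/def2-TZVP//B3LYP-D3(BJ)/ma-def2-SVP (with p functions on hydrogen) in a conductor-like polarizable continuum model of dimethyl sulfoxide.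

All of these count from the separated molecules. The two partners also form a complex, a minimum at the reactant end of the path and a starting point of its own. Counted from it, the same saddle point stands at a barrier of 18.8 kcal/mol in electronic energy above the complex of the two partners at ωB97M-V/def2-TZVP//B3LYP-D3(BJ)/ma-def2-SVP (with p functions on hydrogen) in a conductor-like polarizable continuum model of dimethyl sulfoxide. The same zero yields a barrier of 21.7 kcal/mol in free energy (low modes after Grimme, 1 atm) above the complex of the two partners at ωB97M-V/def2-TZVP//B3LYP-D3(BJ)/ma-def2-SVP (with p functions on hydrogen) in a conductor-like polarizable continuum model of dimethyl sulfoxide. The distance between the two zeros is a quantity of its own. Counted from the complex of the two partners the barrier in electronic energy at B3LYP-D3(BJ)/ma-def2-SVP (with p functions on hydrogen) in a conductor-like polarizable continuum model of dimethyl sulfoxide is 3.1 kcal/mol higher than counted from the separated molecules. One caution: in a basis of this size each partner borrows the other's basis functions once the two are close, which lowers the complex and the transition state by a few kcal/mol against the separated molecules (basis-set superposition).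

That leaves the far end of the step. The step has an 11.0 kcal/mol reaction energy in electronic energy between the separate, relaxed molecules of the two sides at ωB97M-V/def2-TZVP//B3LYP-D3(BJ)/ma-def2-SVP (with p functions on hydrogen) in a conductor-like polarizable continuum model of dimethyl sulfoxide. The blind forecast of 3.0 kcal/mol for the reaction energy in electronic energy between the separate, relaxed molecules of the two sides at ωB97M-V/def2-TZVP//B3LYP-D3(BJ)/ma-def2-SVP (with p functions on hydrogen) in a conductor-like polarizable continuum model of dimethyl sulfoxide lies 8.0 kcal/mol under the calculated value. The path has a 16.9 kcal/mol reaction energy in electronic energy between the minima at the two ends of the path at ωB97M-V/def2-TZVP//B3LYP-D3(BJ)/ma-def2-SVP (with p functions on hydrogen) in a conductor-like polarizable continuum model of dimethyl sulfoxide. It also shows a 19.4 kcal/mol reaction energy in electronic energy between the minima at the two ends of the path at B3LYP-D3(BJ)/ma-def2-SVP (with p functions on hydrogen) in a conductor-like polarizable continuum model of dimethyl sulfoxide.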